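`Cl[C:8]#[N+:6][O-:7].CO[C:1]1=[CH:3]CCCC1=O>>CO[C@@:1]12C(=O)CCC[C@@H:3]1[O:7][N:6]=[C:8]2Cl`

`Cl[C:8]#[N+:6][O-:7].C[C:1]1=[CH:3]CCCC1=O>>C[C@:1]12C(=O)CCC[C@H:3]1[O:7][N:6]=[C:8]2Cl`

Read from left to right, both reactions drawn here are of one class: each is a 1,3-dipolar cycloaddition of a nitrile oxide to an alkene.

The single change between the two structures stands on C1: the methoxy member carries a methoxy group there, the methyl member a methyl group. The rest of the reactants is shared. The nitrile oxide is the chain C8, N6, O7, with chlorine on C8, a formal positive charge on N6 and a formal negative charge on O7. Its partner in each member is a cyclohexenone, a six-membered ring containing a ketone; C1 and C3 are the two alkene carbons, C1 bonded to the ketone carbon and C3 bearing one hydrogen. In both reactions two bonds form: C8-C1 and O7-C3. C1-C3 drops to a single bond, and C8-N6, drawn triple in the nitrile oxide, is drawn double in the product. No pair of bonded atoms is parted. The varied group sits directly on a reacting atom, C1. Each product is a fused bicycle: a five-membered ring of C1, C3, O7, N6 and C8 shares the C1-C3 bond with the six-membered ring. Chlorine remains on C8, the ketone remains intact, and C1 is bonded to the varied group, C8, C3 and the ketone carbon.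

Either member's barrier starts from the separated molecules; a gap is called only where it is larger than 1.0 kcal/mol; electronic energy and the gas phase apply to every barrier here; each structure is the one optimised at B3LYP-D3(BJ)/def2-SVP, whatever the level of its energy.

The methoxy member's barrier stands at 14.5 kcal/mol and the methyl member's at 12.1 kcal/mol at B3LYP/def2-SVP, a gap of 2.4 kcal/mol with the methyl member as the lower.

For the methoxy member the barrier at B3LYP-D3(BJ)/def2-SVP is 4.8 kcal/mol, for the methyl member it is 2.7 kcal/mol: the methyl member has the lower barrier, by 2.1 kcal/mol.

The barriers move by -9.7 kcal/mol for the methoxy member and by -9.4 kcal/mol for the methyl member between B3LYP/def2-SVP and B3LYP-D3(BJ)/def2-SVP; with its sign, as the methyl member's barrier less the methoxy member's, the gap reads -2.4 kcal/mol and then -2.1 kcal/mol: a move of 0.3 kcal/mol.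

For the 781 pairs counted in this class, which 884 reactions make up, 7.6 kcal/mol is the median size of a barrier's move and 0.5 kcal/mol that of a gap's; eight of ten gaps move by 1.2 kcal/mol or less; the order that is called at B3LYP/def2-SVP, in 420 pairs, stands at B3LYP-D3(BJ)/def2-SVP in 353, is turned round in 8 and is too close to call in 59; this pair is among those counted.

Turning to a further pair of the class, carry the gap over from B3LYP/def2-SVP to B3LYP-D3(BJ)/def2-SVP unchanged and allow 1.2 kcal/mol, which covers eight cases of ten; a single barrier is another matter: its median move, 7.6 kcal/mol, is at least twice the gap's, 0.5 kcal/mol; the 1.2 kcal/mol comes from the spread of the gaps' moves and says nothing of the error of either level.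

For this pair the gap's move is 0.3 kcal/mol: within the 1.2 kcal/mol that covers eight cases of ten; the order of the two holds, with the methyl member the lower at B3LYP/def2-SVP as at B3LYP-D3(BJ)/def2-SVP.

How often such an estimate holds was counted on some computed cases of the class; for further cases it may hold less often.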